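In `c1cc([N+:3](=[CH2:2])[CH-:6]/[CH:8]=[CH:10]\[CH3:4])ccn1>>c1cc([N:3]([CH3:2])/[CH:6]=[CH:8]\[CH:10]=[CH2:4])ccn1`, H4 sits on C4 of a methyl group attached to C10, and the carbon that receives it, C2, is a methylene end double-bonded to N3. The step drawn here, read from left to right, is a [1,6] shift of hydrogen from a methyl group, cis to the dipole on the far carbon of the vinyl group, to the methylene end of a vinyl azomethine ylide, giving an N-methyl-1-aminodiene. In the reactant, N3 bears the formal positive charge and a pyridine ring, attached through the ring carbon opposite the ring nitrogen, and a single bond joins it to C6, which bears one hydrogen and the formal negative charge. A single bond links C6 to C8, and a double bond links C8 to C10; each of these two carbons bears one hydrogen. Along the chain between C4 and C2 lie C10, C8, C6 and N3. The H4-C4 bond breaks and the H4-C2 bond forms in the same step. N3-C2 drops to a single bond, C10-C8 drops to a single bond, and C4-C10 and C8-C6 each rise to a double bond. The product carries no formal charges; N3 now bears a methyl group made up of C2 and the former H4, and the new diene chain runs from C6 through C8 and C10 to a methylene end at C4. Electronic energies in the gas phase, barriers from the reactant at its lowest located minimum; both levels on geometries from B3LYP-D3(BJ)/def2-SVP. +1.4 kcal/mol: by so much this step's barrier moves from B3LYP-D3(BJ)/def2-SVP, 7.2 kcal/mol, to ωB97M-V/def2-TZVP, 8.6 kcal/mol. Computed alike, 127 steps of its class show a median move of +2.3 kcal/mol; between +1.2 kcal/mol and +3.3 kcal/mol fall eight of ten moves: this step lies inside that span. To estimate the barrier at ωB97M-V/def2-TZVP of a next step computed alike, take its barrier at B3LYP-D3(BJ)/def2-SVP, add the median of the class and keep 1.1 kcal/mol as allowance; eight of ten or more of the counted steps lay inside. The bare distance between this step's two barriers is 1.4 kcal/mol; with the median added the sum reads 9.5 kcal/mol and misses by 0.9 kcal/mol: within the allowance. This step is not among the 127 steps counted.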